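A: Begin with what the forecaster could see. It had the two drawn structures, the bonds that change, and the questions to answer. It had no number from any calculation.

B: And the structures themselves?

A: The reactant is `O=[CH:7][NH:8][C:2](O)=[O:3]` and the product is `[H]/[N:8]=[C:2](\O)[O:3][CH:7]=O`. In the reactant the formyl carbon C7 is bonded to N8. In the product it is bonded to O3. So C7-O3 forms and N8-C7 breaks. N8-C2 rises to a double bond, and C2-O3 drops to a single bond. The reacting atoms C7, N8, C2 and O3 make a ring of four atoms at the transition state.

B: How did the forecaster get from there to a barrier?

A: The forecaster reasoned that C7, as a carbonyl carbon, could take up a lone pair of O3 while N8 leaves. It thought that this should make a formyl shift easier than the shift of an alkyl group. The forecaster judged that the small ring would keep the barrier high all the same. It reasoned that the formyl group is small and electrophilic, and it guessed a value in the middle of its range.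

B: And the geometry?

A: The forecaster pictured C7 above the gap between N8 and O3, which it thought would fix the bite of the ring. Both partial bonds should then be stretched. The forecaster assumed a product of higher energy than the reactant, so it expected a saddle point that leans toward the product. It expected N8-C7 to be clearly elongated, and it expected C7-O3 to be somewhat shorter than that. The forecaster argued that the nitrogen bond would be stretched more than the oxygen bond remains unformed, so it guessed a late transition state.

B: Then the calculation.

The energies are electronic energies at B3LYP-D3/TZVP in the gas phase, each side as the set optimised it: the energies and the saddle point come from the RGD1 data set, which assigned the saddle point to this reaction with a trained classifier and reports no path followed from it at a DFT level. Ours are the bond orders (Wiberg, IAO basis) and the IAO charges, at B3LYP-D3(BJ)/def2-SVP on the set's geometries.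

A: Take the new bond to oxygen. The optimised saddle point has a C7-O3 distance of 1.77 Å at the transition state. The forecast of 1.80 Å for C7-O3 was 0.03 Å too long, which counts as a hit.

B: What about the bond to nitrogen?

A: The same structure shows an N8-C7 distance of 1.91 Å. On that length: the forecast of 1.95 Å for N8-C7 was 0.04 Å too long, which counts as a hit.

B: Lengths are one view. What do the bond orders say of these two bonds?

A: They come out as a C7-O3 bond order of 0.47 and an N8-C7 bond order of 0.42. As shares of each bond's change: C7-O3 has made 47% of its change in bond order, and N8-C7 has made 63% of its change in bond order.

B: The other two bonds of the ring?

A: There the calculation finds an N8-C2 bond order of 1.52 and a C2-O3 bond order of 1.26.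

B: Where does that place the saddle point between the two sides?

A: The two forming and breaking bonds have made 55% of their change in bond order on average. The blind forecast that the transition state would be late does not hold: the transition state is central.

B: Now the energies. How do the two sides compare?

A: The step has a reaction energy that comes to 32.2 kcal/mol. For the back reaction there is a reverse barrier of 15.2 kcal/mol above the product.

B: And the forward climb?

A: The formyl shift has a barrier above the reactant that comes to 47.5 kcal/mol. Against that value, the blind forecast of 40.0 kcal/mol for the barrier was 7.5 kcal/mol too low.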